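`C=C/[CH:5]=[N+:4](/C)[CH2-:1].NC(=O)[CH:6]=[CH2:9]`

The bonds to be made are C5-C9 and C1-C6, and the reaction as drawn is `C=C/[CH:5]=[N+:4](/C)[CH2-:1].NC(=O)[CH:6]=[CH2:9]>>C=C[C@H:5]1[N:4](C)[CH2:1][C@@H:6](C(N)=O)[CH2:9]1`. As drawn, from left to right, this step is a 1,3-dipolar cycloaddition of an azomethine ylide to an alkene. On the left stand two molecules. The ylide has the chain C1, N4, C5: C1 is a methylene carbon with a formal negative charge, N4 bears a formal positive charge and a methyl group, and C5 is a methine carbon joined to N4 by a double bond and carrying a vinyl group. The alkene is acrylamide, whose C6 carries the carbamoyl group and whose C9 is a terminal methylene carbon, joined to C6 by a double bond. On the right stands one neutral molecule, built on a five-membered ring of N4, C1, C6, C9 and C5. The new bond C5-C9 joins the vinyl-bearing carbon of the ylide to the methylene end of the alkene, and the new bond C1-C6 joins the ylide's methylene carbon to the carbamoyl-bearing carbon. No link between two atoms is lost outright: C9-C6 drops to a single bond, and the double bond at N4 in the ylide is a single bond in the product, where both formal charges are gone. C5 and C6 are stereocentres as drawn, each with one hydrogen.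

A reaction energy is the difference between the separate, relaxed molecules of the two sides; the geometries come from B3LYP-D3(BJ)/def2-SVP and stay the same at both levels; electronic energies in the gas phase are used throughout. This step's reaction energy is -55.3 kcal/mol at B3LYP/def2-SVP and -64.1 kcal/mol at B3LYP-D3(BJ)/def2-SVP; that is a shift of -8.8 kcal/mol. Within the class, over 449 counted steps, shifts run from -9.3 kcal/mol to -6.5 kcal/mol in eight cases of ten, with a median of -8.0 kcal/mol; among those counted, this step lies inside that span. As to a further step of the class, the estimate of the reaction energy at B3LYP-D3(BJ)/def2-SVP is the value at B3LYP/def2-SVP less 8.0 kcal/mol, with a margin of 1.5 kcal/mol, that span's farthest reach from its median; the margin is on the shift between the two levels alone, not on how accurate either level is. This step by the rule: -55.3 kcal/mol less 8.0 kcal/mol comes to -63.3 kcal/mol, where B3LYP-D3(BJ)/def2-SVP gives -64.1 kcal/mol, a gap of 0.8 kcal/mol, inside the margin.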